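`CC(C)(C)[C:3]#[N+:7][S-:9].FC(F)(F)[C:8]#[CH:6]`

Two bonds have to be made and none has to be broken outright: C3-C8 forms, joining the carbon end of one reactant to the carbon of the triple bond that bears the trifluoromethyl group, and S9-C6 forms, joining the sulfur to the carbon of that triple bond that bears hydrogen. Two further bonds, C3-N7 and C8-C6, stay in place, each drawn as a triple bond in its reactant and each becoming a bond of the new ring, with its order going down. The whole change, with the reacting atoms labelled, is `CC(C)(C)[C:3]#[N+:7][S-:9].FC(F)(F)[C:8]#[CH:6]>>CC(C)(C)[c:3]1[n:7][s:9][cH:6][c:8]1C(F)(F)F`.

The reactant `CC(C)(C)[C:3]#[N+:7][S-:9]` is a chain of three reacting atoms. C3 is joined to N7 by a triple bond, and N7 to S9 by a single bond. N7 carries a formal positive charge and S9 a formal negative charge, and the molecule is neutral overall. C3 bears a tert-butyl group, attached through its central quaternary carbon. N7 and S9 bear no substituent.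

The other reactant, `FC(F)(F)[C:8]#[CH:6]`, is a three-carbon molecule with a terminal triple bond between C8 and C6. C8 bears the trifluoromethyl group, and C6 bears one hydrogen.

The product `CC(C)(C)[c:3]1[n:7][s:9][cH:6][c:8]1C(F)(F)F` is an isothiazole, a five-membered ring of three carbons, one nitrogen and one sulfur. Read round the ring, the atoms run C3, N7, S9, C6, C8. The tert-butyl group remains on C3 and the trifluoromethyl group remains on C8, so the two groups stand on neighbouring ring atoms. The hydrogen remains on C6, which is bonded to S9. As drawn, the product carries no formal charges.

59 reactions that we have computed ourselves make up a card of this reaction's class: each, as drawn, a 1,3-dipolar cycloaddition of a nitrile sulfide to an alkyne, each with a path that joins its two ends; all of them are computed here along the path that bonds the substituted carbon of the alkyne to the carbon end of the dipole, and vary in the group on the nitrile sulfide's carbon and in the group on the triple bond. A barrier counts from the separated molecules; all energies are electronic, at ωB97M-V/def2-TZVP//B3LYP-D3(BJ)/def2-SVP in the gas phase. On the card the middle eight tenths of the barriers run from 5.0 kcal/mol to 13.3 kcal/mol, around a median of 6.8 kcal/mol. As an estimate for a member left out, the median of the others has a mean absolute error of 3.2 kcal/mol; for 37% of the members it lies within two kcal/mol. The card's estimate for this reaction, made without it, comes to 6.8 kcal/mol. Computed for this reaction itself, the barrier is 7.9 kcal/mol. That lies inside the span of the card's middle eight tenths. The estimate missed by 1.1 kcal/mol, too low; that is smaller than the card's mean error of 3.2 kcal/mol. At the saddle point, for C3-C8 eight of ten of the card's reactions have 2.31 Å to 2.45 Å, the card estimates 2.40 Å, and the calculation gives 2.52 Å; for S9-C6 eight of ten of the card's reactions have 2.55 Å to 2.75 Å, the card estimates 2.65 Å, and the calculation gives 2.56 Å. As judged by how far its bonds have changed, the saddle point is early.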